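What number do I quote when someone asks how high the barrier of this step is?

Start with the drawing: `CC[C@:8](CC(=O)C(F)(F)F)([CH2:4]C)[S@:9](C)=[O:7]>>CC/[C:8](CC(=O)C(F)(F)F)=[CH:4]\C.C[S:9][OH:7]`. C8 carries S9, an ethyl group, a methylene joined to the carbonyl of the trifluoromethyl ketone, and C4. C4 is the inner carbon of a second ethyl group, and it bears H4. S9 carries a methyl group and O7. C4 and S9 are thus both neighbours of C8, and they hold H4 and O7, the two atoms that meet. The H4-O7 bond forms, while H4-C4 and C8-S9 break. C4-C8 rises to a double bond, and S9-O7 drops to a single bond.

The step drawn here, read from left to right, is a sulfoxide syn elimination.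

What height should you look for, from the structures alone? The forecaster reasoned that the tertiary centre at C8 would bring the barrier down a little from that of a simple dialkyl sulfoxide. The forecaster thought that the exchange of bonds would be close to thermoneutral in electronic energy. The forecaster expected the trisubstituted alkene to help as well. It expected a step that stays on the endothermic side.

Every number from here on needs a stated zero and a stated level, so let us fix them. Here the level is ωB97M-V/def2-TZVP//B3LYP-D3(BJ)/def2-SVP in the gas phase, energies are told in electronic energy and a barrier is measured from the reactant at its lowest located minimum, save where something else is named. For the saddle point of this step, the calculation gives a 35.8 kcal/mol barrier above the reactant at its lowest located minimum, in electronic energy at ωB97M-V/def2-TZVP//B3LYP-D3(BJ)/def2-SVP in the gas phase. The blind forecast of 29.0 kcal/mol for the barrier in electronic energy above the reactant at its lowest located minimum at ωB97M-V/def2-TZVP//B3LYP-D3(BJ)/def2-SVP in the gas phase came out 6.8 kcal/mol too low.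

Now move the zero. The path itself begins at a minimum of its own, and that minimum is a starting point too. Counted from it, the same saddle point carries a 31.5 kcal/mol barrier above the minimum at the reactant end of the path, in electronic energy at ωB97M-V/def2-TZVP//B3LYP-D3(BJ)/def2-SVP in the gas phase.

Next, keep the structures and change the method alone. With the saddle point and the minima on both sides kept as optimised at B3LYP-D3(BJ)/def2-SVP, the barrier in electronic energy above the reactant at its lowest located minimum in the gas phase comes to 23.3 kcal/mol at B3LYP-D3(BJ)/def2-SVP, 26.2 kcal/mol at PBE0-D3(BJ)/def2-SVP, 30.4 kcal/mol at ωB97X-D/6-311+G(d,p), 28.7 kcal/mol at ωB97X-D/def2-SVP and 35.8 kcal/mol at ωB97M-V/def2-TZVP. You can also read each method against the one that produced the geometries. With B3LYP-D3(BJ)/def2-SVP as the reference, PBE0-D3(BJ)/def2-SVP//B3LYP-D3(BJ)/def2-SVP gives a barrier, counted from the reactant at its lowest located minimum, that is 2.9 kcal/mol higher, in electronic energy in the gas phase. The same reference serves for the next comparison. With B3LYP-D3(BJ)/def2-SVP as the reference, ωB97X-D/def2-SVP//B3LYP-D3(BJ)/def2-SVP gives a barrier, counted from the reactant at its lowest located minimum, that is 5.4 kcal/mol higher, in electronic energy in the gas phase. It serves once again for the remaining one. With B3LYP-D3(BJ)/def2-SVP as the reference, ωB97X-D/6-311+G(d,p)//B3LYP-D3(BJ)/def2-SVP gives a barrier, counted from the reactant at its lowest located minimum, that is 7.1 kcal/mol higher, in electronic energy in the gas phase.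

Finally, turn to where the step leads. The path ends with a reaction energy that comes to 6.1 kcal/mol between the minima at the two ends of the path, in electronic energy at ωB97M-V/def2-TZVP//B3LYP-D3(BJ)/def2-SVP in the gas phase. The step also shows a reaction energy that comes to -2.5 kcal/mol between the minima at the two ends of the path, in electronic energy at B3LYP-D3(BJ)/def2-SVP in the gas phase. The calculation adds a reaction energy that comes to 16.9 kcal/mol between the separate, relaxed molecules of the two sides, in electronic energy at ωB97M-V/def2-TZVP//B3LYP-D3(BJ)/def2-SVP in the gas phase. The blind forecast of 6.0 kcal/mol for the reaction energy in electronic energy between the separate, relaxed molecules of the two sides at ωB97M-V/def2-TZVP//B3LYP-D3(BJ)/def2-SVP in the gas phase came out 10.9 kcal/mol too low.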